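`CC[N+:1](=[CH2:5])[O-:8].CCC/[CH:3]=[CH:2]/C`

C5-C3 and O8-C2 are the bonds we have to make, and here they are in the drawing on our board: `CC[N+:1](=[CH2:5])[O-:8].CCC/[CH:3]=[CH:2]/C>>CCC[C@H:3]1[CH2:5][N:1](CC)[O:8][C@@H:2]1C`. On the left, C5 is a methylene end joined to N1, and N1 carries the ethyl group and O8. N1 has a formal plus charge and O8 a formal minus charge. In the other molecule, C3 bears the propyl group and C2 bears the methyl group. Two bonds form, C5-N1 drops to a single bond, and C3-C2 drops to a single bond. On the right we can trace a ring of five atoms: C3, C5, N1, O8 and C2. Both formal charges are gone there. The step drawn here, read from left to right, is a 1,3-dipolar cycloaddition of a nitrone to an alkene.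

The drawing takes us that far, and now we turn to the calculation. The saddle point and the minima on both sides are optimised at B3LYP-D3(BJ)/def2-SVP, and every other level we name is a single point on those geometries. The saddle point is exo, and there the reacting atoms form a ring of five atoms.

So what do we want to ask of this one saddle point? How far does its barrier differ from level to level? Which way does each shift go? Let us fix our convention on the board. Unless something else is named, barriers are counted from the separated molecules and given in electronic energy, in the gas phase, at B3LYP-D3(BJ)/def2-SVP.

We take the other levels in the order their names suggest: the same functional on another basis set, a second functional on that basis set, then a third functional on the basis set we started from. We begin with the same functional. With B3LYP-D3(BJ)/def2-SVP as the reference, B3LYP-D3(BJ)/def2-TZVP//B3LYP-D3(BJ)/def2-SVP gives a barrier, counted from the separated molecules, that is 5.0 kcal/mol higher, in electronic energy in the gas phase. Now we write up the second functional. With B3LYP-D3(BJ)/def2-SVP as the reference, PBE0-D3(BJ)/def2-TZVP//B3LYP-D3(BJ)/def2-SVP gives a barrier, counted from the separated molecules, that is 3.1 kcal/mol higher, in electronic energy in the gas phase. The third name goes on the board next. With B3LYP-D3(BJ)/def2-SVP as the reference, ωB97X-D/def2-SVP//B3LYP-D3(BJ)/def2-SVP gives a barrier, counted from the separated molecules, that is 2.4 kcal/mol higher, in electronic energy in the gas phase.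

With the shifts written up, we can put the barriers themselves beside them, in that same order. The barrier in electronic energy above the separated molecules in the gas phase, always with the saddle point and the minima on both sides as optimised at B3LYP-D3(BJ)/def2-SVP, comes to 7.8 kcal/mol at B3LYP-D3(BJ)/def2-SVP, 12.8 kcal/mol at B3LYP-D3(BJ)/def2-TZVP, 10.9 kcal/mol at PBE0-D3(BJ)/def2-TZVP and 10.2 kcal/mol at ωB97X-D/def2-SVP.

Now let us look at the two ends of the path, the separate reactants and the relaxed product, and ask what each level gives for that step. The calculation gives a -30.8 kcal/mol reaction energy in electronic energy between the separate, relaxed molecules of the two sides at B3LYP-D3(BJ)/def2-SVP in the gas phase. Keeping our order, we write down a -23.8 kcal/mol reaction energy in electronic energy between the separate, relaxed molecules of the two sides at B3LYP-D3(BJ)/def2-TZVP//B3LYP-D3(BJ)/def2-SVP in the gas phase. Next comes a -32.8 kcal/mol reaction energy in electronic energy between the separate, relaxed molecules of the two sides at PBE0-D3(BJ)/def2-TZVP//B3LYP-D3(BJ)/def2-SVP in the gas phase. Our column closes with a -37.8 kcal/mol reaction energy in electronic energy between the separate, relaxed molecules of the two sides at ωB97X-D/def2-SVP//B3LYP-D3(BJ)/def2-SVP in the gas phase.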